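Take the ring of five reacting atoms at the saddle point of `CC(=O)c1ccc([S@:4](=O)[O:9][CH2:7][C:6](Cl)=[CH2:2])cc1>>CC(=O)c1ccc([S:4](=O)([CH2:2][C:6](Cl)=[CH2:7])=[O:9])cc1`: S4, O9, C7, C6 and C2. What has to be known before any energy is asked for? Which atoms are joined to which, and what the drawing demands of them.

On the left, S4 carries the benzene ring with its acetyl group, one oxygen without a label, and O9. O9 leads on to the methylene carbon C7, C7 to C6, which bears the chlorine, and C6 to the methylene end C2 by a double bond. On the right, S4 holds C2 directly, and O9 is an oxygen of the sulfone group. One bond forms and one breaks: C2-S4 forms and C7-O9 breaks. The drawing asks for three further changes. C6-C7 rises to a double bond, C2-C6 drops to a single bond, and O9-S4 rises to a double bond. As drawn, from left to right, this step is a [2,3] rearrangement of an allyl sulfinate to an allyl sulfone.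

Where does the energy of this step come from, then? The saddle point and the minima on both sides were optimised at B3LYP-D3(BJ)/def2-SVP, and each other level here is a single point on those geometries. That leaves three things open. How high is the barrier at the level of the geometries? How far does the number differ at each other level? And what of the energy between the two ends of the step? Here the level is B3LYP-D3(BJ)/def2-SVP in the gas phase, energies are told in electronic energy and a barrier is measured from the reactant at its lowest located minimum, save where something else is named.

The differences come before the barriers themselves, and each has to be asked for separately. What does the first single point do? Set against B3LYP-D3(BJ)/def2-SVP, B3LYP/6-31G(d)//B3LYP-D3(BJ)/def2-SVP lowers the barrier, counted from the reactant at its lowest located minimum, by 4.0 kcal/mol; both barriers are in electronic energy in the gas phase. A sceptic then asks about the level with that basis set and the dispersion term in its name. Set against B3LYP-D3(BJ)/def2-SVP, B3LYP-D3(BJ)/6-31G(d)//B3LYP-D3(BJ)/def2-SVP lowers the barrier, counted from the reactant at its lowest located minimum, by 2.2 kcal/mol; both barriers are in electronic energy in the gas phase. Next comes another functional on another basis set. Set against B3LYP-D3(BJ)/def2-SVP, PBE0-D3(BJ)/def2-TZVP//B3LYP-D3(BJ)/def2-SVP lowers the barrier, counted from the reactant at its lowest located minimum, by 5.4 kcal/mol; both barriers are in electronic energy in the gas phase. The last single point keeps the basis set of the geometries and changes the functional. Set against B3LYP-D3(BJ)/def2-SVP, ωB97X-D/def2-SVP//B3LYP-D3(BJ)/def2-SVP raises the barrier, counted from the reactant at its lowest located minimum, by 6.4 kcal/mol; both barriers are in electronic energy in the gas phase.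

And the barriers, each figure with its level beside it? Level after level on the same structures (the saddle point and the minima on both sides, from B3LYP-D3(BJ)/def2-SVP), the barrier in electronic energy above the reactant at its lowest located minimum in the gas phase reads 37.0 kcal/mol at B3LYP-D3(BJ)/def2-SVP, 33.0 kcal/mol at B3LYP/6-31G(d), 34.8 kcal/mol at B3LYP-D3(BJ)/6-31G(d), 31.6 kcal/mol at PBE0-D3(BJ)/def2-TZVP and 43.4 kcal/mol at ωB97X-D/def2-SVP.

That leaves the energy between the reactant and the product, and its sign has to be read each time. The calculation starts from a reaction energy that comes to 4.6 kcal/mol in electronic energy between the reactant and the product, each at its lowest located minimum at B3LYP-D3(BJ)/def2-SVP in the gas phase. The first single point brings a reaction energy that comes to 0.6 kcal/mol in electronic energy between the reactant and the product, each at its lowest located minimum at B3LYP/6-31G(d)//B3LYP-D3(BJ)/def2-SVP in the gas phase. Beside it stands a reaction energy that comes to 0.6 kcal/mol in electronic energy between the reactant and the product, each at its lowest located minimum at B3LYP-D3(BJ)/6-31G(d)//B3LYP-D3(BJ)/def2-SVP in the gas phase. The next entry is a reaction energy that comes to -13.0 kcal/mol in electronic energy between the reactant and the product, each at its lowest located minimum at PBE0-D3(BJ)/def2-TZVP//B3LYP-D3(BJ)/def2-SVP in the gas phase. Last comes a reaction energy that comes to 2.9 kcal/mol in electronic energy between the reactant and the product, each at its lowest located minimum at ωB97X-D/def2-SVP//B3LYP-D3(BJ)/def2-SVP in the gas phase.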